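The groups at the reacting ends can be read straight off the drawing: `O=[C:9]=[CH:1]/[CH:6]=[C:3](/c1ccccc1F)[CH:5]=[CH2:7]>>O=[C:9]1[CH2:7][CH:5]=[C:3](c2ccccc2F)[CH:6]=[CH:1]1`. The step drawn here, read from left to right, is a six-electron ring closure of a dienylketene to a cyclohexa-2,4-dienone. The left side is an open chain of six carbons. At one end stands C9, the ketene carbon, which carries the oxygen and has no hydrogen. At the other end stands C7, a methylene end with two hydrogens. The only substituent on the chain stands on C3: a fluorophenyl group, with its fluorine on the ring carbon next to the one bonded to C3. C5 and C6 flank C3, and C1, C5 and C6 each carry one hydrogen. The right side is a six-membered cyclic ketone, and its ring holds all six carbons of that chain. The one new bond is C9-C7, and it closes the ring. No link between two atoms is lost. C9-C1 drops to a single bond, C6-C3 drops to a single bond and C5-C7 drops to a single bond. C1-C6 rises to a double bond and C3-C5 rises to a double bond. In the product, C9 is the ketone carbon, bonded to C1 and C7, and C7 is a ring methylene. The comparison is of electronic energies in the gas phase; the two levels differ in how the energy is computed, not in the structures: the geometries are those of B3LYP-D3(BJ)/def2-SVP; by reaction energy is meant the difference between the minima at the two ends of the path. At B3LYP-D3(BJ)/def2-SVP this step's reaction energy is -28.7 kcal/mol; at B3LYP-D3(BJ)/def2-TZVP it is -26.6 kcal/mol; the shift is +2.1 kcal/mol. For this class (67 counted steps), the same change of level shifts the reaction energy by +2.7 kcal/mol in the median, by +2.2 kcal/mol to +3.1 kcal/mol in eight of ten; this step is among those counted and lies under that span. For a further step in this class, add 2.7 kcal/mol to the value at B3LYP-D3(BJ)/def2-SVP, and the result estimates that step's reaction energy at B3LYP-D3(BJ)/def2-TZVP, allowing 0.5 kcal/mol, that span's farthest reach from its median; what the margin covers is the shift's spread among the counted steps, not the error of either level. Worked on this step, -28.7 kcal/mol plus 2.7 kcal/mol makes -26.0 kcal/mol; the value computed at B3LYP-D3(BJ)/def2-TZVP is -26.6 kcal/mol, 0.6 kcal/mol away, outside the margin.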